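`CS/[CH:5]=[CH:2]/[CH:9]=[CH2:4].C/[CH:1]=[CH:3]/C#N`

Student: When only the group on C5 of the diene is changed, what else changes along with the barrier?

Tutor: Which single quantity, from the reaction energy to a charge at the transition state, moves from member to member along with the barrier? Let us take that slowly, and begin with what you can read from the drawings.

Take the methylthio member as our model: `CS/[CH:5]=[CH:2]/[CH:9]=[CH2:4].C/[CH:1]=[CH:3]/C#N>>CS[C@H:5]1[CH:2]=[CH:9][CH2:4][C@H:3](C#N)[C@H:1]1C`. Its diene is `[CH2:4]=[CH:9]/[CH:2]=[CH:5]/SC` and its partner is `C/[CH:1]=[CH:3]/C#N`, and that partner is the same in all five members. Walk along the labels of the diene: C5 carries the group that varies, C5 is joined to C2, C2 to C9, and C9 to the methylene end, C4. In the partner, C1 carries the methyl group and C3 carries the cyano group. Two bonds form, C4-C3 and C5-C1. Around them the drawing rearranges: C2-C5 drops to a single bond, C4-C9 drops to a single bond, C3-C1 drops to a single bond, and C9-C2 rises to a double bond. At the transition state of every member, the reacting atoms form a ring of six atoms. The drawn product is a six-membered ring, and its one double bond lies between C2 and C9.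

What differs is a single group, and it sits directly on a reacting atom. C5 is the diene carbon that takes on the new bond to C1, and in the product it is a ring carbon next to the carbon with the methyl group. C4, at the other end of the diene, carries only hydrogens in every member.

Now sort the members by the atom bound to C5, which gives four groups. Oxygen stands there in the acetoxy member, `[CH2:4]=[CH:9]/[CH:2]=[CH:5]/OC(C)=O`, and in the methoxy member, `[CH2:4]=[CH:9]/[CH:2]=[CH:5]/OC`. Sulfur stands there in the methylthio member, chlorine in the chloro member, `[CH2:4]=[CH:9]/[CH:2]=[CH:5]/Cl`, and carbon in the cyano member, `[CH2:4]=[CH:9]/[CH:2]=[CH:5]/C#N`. The methoxy and methylthio groups each place a methyl group on the atom bound to C5, whereas the acetoxy group places a carbonyl carbon on its oxygen. The cyano carbon is triply bonded to nitrogen, and the chlorine carries nothing further.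

How high is the climb for each of them? Energies need a convention. The level is ωB97M-V/def2-TZVP//B3LYP-D3(BJ)/def2-SVP in the gas phase and the energies are given in electronic energy, unless something else is named; a barrier is counted from the separated molecules. Start with the members that have sulfur and carbon on C5: the barrier in electronic energy above the separated molecules at ωB97M-V/def2-TZVP//B3LYP-D3(BJ)/def2-SVP in the gas phase for the methylthio member, 19.9 kcal/mol, and that for the cyano member, 20.8 kcal/mol, are about the same. Next, set the methoxy member beside the chloro member: the barrier in electronic energy above the separated molecules at ωB97M-V/def2-TZVP//B3LYP-D3(BJ)/def2-SVP in the gas phase for the chloro member, 20.2 kcal/mol, is lower than that for the methoxy member, 21.8 kcal/mol. The acetoxy member remains, and the calculation gives it a 19.9 kcal/mol barrier in electronic energy above the separated molecules at ωB97M-V/def2-TZVP//B3LYP-D3(BJ)/def2-SVP in the gas phase for the acetoxy member. Across the five members we have a range of 1.9 kcal/mol between the lowest and the highest value of the barrier in electronic energy above the separated molecules at ωB97M-V/def2-TZVP//B3LYP-D3(BJ)/def2-SVP in the gas phase in the series.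

With the barriers in view, take one other quantity at a time. What about the energy between the two sides of the reaction? In rising order of the reaction energy in electronic energy between the separate, relaxed molecules of the two sides at ωB97M-V/def2-TZVP//B3LYP-D3(BJ)/def2-SVP in the gas phase: the acetoxy member, -46.1 kcal/mol; the chloro member, -44.6 kcal/mol; the methylthio member, -42.6 kcal/mol, and the cyano member, -42.5 kcal/mol, about the same; the methoxy member, -40.9 kcal/mol.

What charge does C5 itself carry as the new bonds form? Charges and bond orders need a definition of their own. The bond orders are of Wiberg's kind, in the IAO basis and the charges are IAO charges, at B3LYP-D3(BJ)/def2-SVP. In rising order of the charge on C5 at the transition state: the methylthio member, -0.23 e; the cyano member, -0.18 e; the chloro member, -0.13 e; the acetoxy member, 0.06 e; the methoxy member, 0.09 e.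

And C1, the atom that C5 is bonding to? With oxygen on C5 the calculation finds -0.10 e on C1 at the transition state of the methoxy member and -0.10 e on C1 at the transition state of the acetoxy member. The remaining three members show -0.08 e on C1 at the transition state of the chloro member, -0.08 e on C1 at the transition state of the methylthio member and -0.06 e on C1 at the transition state of the cyano member.

Turn now to the other end of the diene. How long is the new bond there at the saddle point? The members with oxygen on C5 have C4-C3 measuring 2.28 Å at the transition state of the methoxy member and C4-C3 measuring 2.30 Å at the transition state of the acetoxy member. Chlorine on C5 gives C4-C3 measuring 2.32 Å at the transition state of the chloro member. The last two members have C4-C3 measuring 2.26 Å at the transition state of the cyano member and C4-C3 measuring 2.27 Å at the transition state of the methylthio member.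

How far have the two new bonds come by then? The two forming bonds have made 38% of their change in bond order on average at the transition state of the methoxy member, and the two forming bonds have made 36% of their change in bond order on average at the transition state of the acetoxy member. The two forming bonds have made 37% of their change in bond order on average at the transition state of the chloro member; the two forming bonds have made 38% of their change in bond order on average at the transition state of the cyano member, and the two forming bonds have made 38% of their change in bond order on average at the transition state of the methylthio member. The transition state is early in all five members.

One question remains: how evenly do the two bonds change? With oxygen on C5 the optimised structures have a synchronicity of 0.95 at the transition state of the methoxy member and a synchronicity of 0.93 at the transition state of the acetoxy member. With chlorine there is a synchronicity of 0.91 at the transition state of the chloro member, and with carbon there is a synchronicity of 0.98 at the transition state of the cyano member. With sulfur there is a synchronicity of 0.96 at the transition state of the methylthio member, and C5-C1 and C4-C3 are about equally far along at the transition state of the methylthio member.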